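Right, class, start with the ring of reacting atoms, and take the step as drawn: `C[Si](C)(C)[N:4]=[N+:7]=[N-:9].CC/[CH:1]=[CH:5]/C=O>>CC[C@H:1]1[N:4]([Si](C)(C)C)[N:7]=[N:9][C@@H:5]1C=O`. There are five of them: N4, N7 and N9 of the azide, C1 and C5 of the alkene. The step drawn here, read from left to right, is a 1,3-dipolar cycloaddition of an azide to an alkene.

Read the left side with me. N4 carries a silicon atom with three methyl groups on it, N7 bears the formal plus charge and N9 the formal minus charge. In the alkene, C1 carries an ethyl group and C5 a carbonyl group, and each of the two carbons keeps one hydrogen. The double bond C1-C5 is drawn with those two groups on opposite sides. Now the right side. The drawn product holds a five-membered ring, with C1 joined to N4, N4 to N7, N7 to N9, N9 to C5, and C5 back to C1. Two bonds form, N4-C1 and N9-C5. C1-C5 drops to a single bond, and N4-N7 drops to a single bond. N7 and N9 are joined by a double bond in the drawing of the product.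

You need two conventions for what comes next. The charges are IAO charges and the bond orders are of Wiberg's kind, in the IAO basis. Unless something else is named, barriers are counted from the complex of the two partners and given in electronic energy, in the gas phase, at B3LYP-D3(BJ)/def2-SVP.

Keep your eye on N4-C1 and N9-C5. 1% into the stretch of the path in which the bonds change, the electronic energy at B3LYP-D3(BJ)/def2-SVP in the gas phase stands at 8.0 kcal/mol above the complex of the two partners; N4-C1 is 2.44 Å long (bond order 0.08), N9-C5 is 2.71 Å long (0.03).

Where does the transition state lie? The transition state is reached at 46% of the stretch of the path in which the bonds change. The carbonyl group on C5 stands s-cis at the transition state, its oxygen on the same side of its bond to C5 as the double bond C1-C5. How high is that point? The calculation gives a barrier of 20.1 kcal/mol at B3LYP-D3(BJ)/def2-SVP in the gas phase, in electronic energy, above the complex of the two partners. Beside it stands a barrier of 22.6 kcal/mol at ωB97M-V/def2-TZVP//B3LYP-D3(BJ)/def2-SVP in the gas phase, in electronic energy, above the complex of the two partners. How far have the forming bonds come at that point? At the transition state the two forming bonds stand, on average, at 40% of their change in bond order; under 40% counts as early and over 60% as late, so it is central; the per cent of the stretch measures something else, the place on the way. Along the path the bonds change in one stage.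

Now look again at N4-C1 and N9-C5. 97% into the stretch of the path in which the bonds change, the electronic energy at B3LYP-D3(BJ)/def2-SVP in the gas phase stands at 4.2 kcal/mol below the complex of the two partners; N4-C1 is 1.52 Å long (bond order 0.93), N9-C5 is 1.63 Å long (0.87). At 97% of that stretch the path is not yet at its end: the energy there lies 5.4 kcal/mol above the minimum at the product end of the path. For this step the calculation finds a -9.6 kcal/mol reaction energy at B3LYP-D3(BJ)/def2-SVP in the gas phase, in electronic energy, between the minima at the two ends of the path.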